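On seeing the structures, the forecaster thought of a sigma bond adding across a pi bond. The drawn molecules are these: partner A is `CC1O[C:9](=O)[C:3]1=O`, which bears C3 and C9, and partner B is `[CH2:5]=[CH:2]C`, which bears C2 and C5. In the four-membered ring the ester carbonyl carbon C9 is joined directly to the ketone carbon C3, and the ring oxygen sits on C9. In the alkene, C5 is the methylene end and C2 carries the methyl group. The whole change is `CC1O[C:9](=O)[C:3]1=O.C[CH:2]=[CH2:5]>>CC1O[C:9](=O)[CH:2](C)[CH2:5][C:3]1=O`. C5-C3 forms, C2-C9 forms and C9-C3 breaks, so the four-membered ring becomes a six-membered lactone.

What height would the barrier have? The forecaster reasoned that an addition of this type lacks an easy orbital route, and it reasoned that this would push the barrier up. It thought that the carbon-carbon bond to be cut would give way more readily than an ordinary one, since it joins two carbonyl carbons inside a small ring. The forecaster judged that these two pulls would leave a barrier that is still costly.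

Which carbon would meet which, and when? The forecaster argued that C5 should be the attacking end of the alkene, since bonding there would leave positive character on the methyl-bearing C2. It reasoned that C3 should be the readier target of the two carbonyl carbons, since the ring oxygen would temper C9. The forecaster concluded that C5-C3 would be the shorter of the two new contacts at the saddle point, and that C2-C9 would still be long there.

Where on the path would the saddle point lie? The forecaster reasoned that the bond cleavage and the second bond closure would both be incomplete. It expected a structure midway between the two ends.

Now to the geometry from the calculation. The reacting atoms C2, C5, C3 and C9 form a ring of four atoms at the transition state. Between the methylene end and the ketone carbon, the optimised structure has a C5-C3 distance of 1.72 Å at the transition state, set against a C5-C3 distance of 1.51 Å at the product end of the path. On this contact, the blind forecast of 2.05 Å for C5-C3 at the transition state came out 0.33 Å too long.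

The other new contact joins the methyl-bearing carbon to the ester carbon. There the saddle point shows a C2-C9 distance of 2.30 Å, to be read beside a C2-C9 distance of 1.53 Å at the product end of the path. The blind forecast of 2.55 Å for C2-C9 at the transition state came out 0.25 Å too long.

How far has the bond between the two carbonyl carbons opened? The calculation finds a C9-C3 distance of 1.56 Å at the reactant end of the path and a C9-C3 distance of 1.83 Å at the transition state.

How far have the bonds come in electronic terms? A word on definitions: bond orders are Wiberg bond orders in the IAO basis and charges are IAO charges, at B3LYP-D3(BJ)/def2-SVP. By that count C5-C3 has covered 67% of the way to its product bond order at the transition state, and C2-C9 has covered 19% of the way to its product bond order. For the bond in the small ring, C9-C3 has covered 38% of the way to its product bond order. Over all of them, the three forming and breaking bonds have made 41% of their change in bond order on average. As to the place of the saddle point on the path, the blind forecast that the transition state would be central holds: the transition state is central.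

Does charge pass between the two molecules on the way? In the computed structure partner B has given up 0.30 e of charge at the transition state.

What does the climb cost? The convention comes ahead of the energies: what follows is electronic energy at ωB97M-V/def2-TZVP on geometries from B3LYP-D3(BJ)/def2-SVP in the gas phase wherever nothing else is named, with each barrier counted from the complex of the two partners. The two ends of the path are separated by a -40.7 kcal/mol reaction energy in electronic energy between the minima at the two ends of the path at ωB97M-V/def2-TZVP//B3LYP-D3(BJ)/def2-SVP in the gas phase. Reaching the saddle point takes a 46.2 kcal/mol barrier in electronic energy above the complex of the two partners at ωB97M-V/def2-TZVP//B3LYP-D3(BJ)/def2-SVP in the gas phase. Against that figure, the blind forecast of 42.0 kcal/mol for the barrier in electronic energy above the complex of the two partners at ωB97M-V/def2-TZVP//B3LYP-D3(BJ)/def2-SVP in the gas phase came out 4.2 kcal/mol too low.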